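`C1CCC(/[CH:9]=[S+:5]/[O-:2])C1.FC(F)(F)[C:7]#[C:8]C(F)(F)F`

Begin at the sulfur end of the drawing. C9 carries one hydrogen and a cyclopentyl group, a saturated ring of five carbons, and it is double-bonded to S5. S5 in turn carries O2, with the plus charge drawn on S5 and the minus charge on O2. The other partner is an alkyne. C7 and C8 are joined by a triple bond, and neither carbon has a hydrogen. The alkyne is symmetric as drawn, with one trifluoromethyl group at each end.

The reaction as drawn is `C1CCC(/[CH:9]=[S+:5]/[O-:2])C1.FC(F)(F)[C:7]#[C:8]C(F)(F)F>>FC(F)(F)[C:7]1=[C:8](C(F)(F)F)[O:2][S:5][C@H:9]1C1CCCC1`.

As drawn, from left to right, this step is a 1,3-dipolar cycloaddition of a sulfine (a thiocarbonyl oxide) to an alkyne.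

Now set the two sides of the arrow against each other. C9 gains a new bond to C7 and O2 gains a new bond to C8, so a ring closes that holds C7, C8, O2, S5 and C9. C9-S5 drops to a single bond, and C7-C8 drops to a double bond. Both trifluoromethyl groups stay on the new double bond, the cyclopentyl group stays on C9, and the drawn charges are gone. Two bonds form here, at the two ends of the sulfine unit.

What the drawing leaves open is how high the climb goes and where on the path its top sits. Barriers are counted from the complex of the two partners; unless something else is named they are given in electronic energy, in the gas phase, at B3LYP-D3(BJ)/def2-SVP. By bond order is meant the Wiberg bond order in the IAO basis, by charge the IAO charge.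

Look at the gap between C9 and C7 and the gap between O2 and C8. 3% into the stretch of the path in which the bonds change, the electronic energy at B3LYP-D3(BJ)/def2-SVP in the gas phase stands at 5.3 kcal/mol above the complex of the two partners; C9-C7 is 2.78 Å long (bond order 0.06), O2-C8 is 2.45 Å long (0.09).

Where does the transition state lie? The transition state comes at 42% of the stretch of the path in which the bonds change, and judged by how far the bond changes have come, the transition state is early. The calculation places the top of the climb at a barrier of 10.9 kcal/mol in electronic energy above the complex of the two partners at B3LYP-D3(BJ)/def2-SVP in the gas phase. Beside it stands a barrier of 17.8 kcal/mol in electronic energy above the complex of the two partners at ωB97M-V/def2-TZVP//B3LYP-D3(BJ)/def2-SVP in the gas phase.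

And the two new bonds, do they change together or one after the other? Along the path the bonds change in one stage, and at the transition state, O2-C8 and C9-C7 are about equally far along. Where along the path does each of them reach the midpoint of its change? O2-C8 reaches half of its change at 55% of the stretch of the path in which the bonds change, and C9-C7 reaches half of its change at 57% of that stretch.

Stay with C9-C7 and O2-C8 beyond the top of the climb. 51% into the stretch of the path in which the bonds change, the electronic energy at B3LYP-D3(BJ)/def2-SVP in the gas phase stands at 9.8 kcal/mol above the complex of the two partners; C9-C7 is 2.29 Å long (bond order 0.38), O2-C8 is 1.88 Å long (0.49).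

The point at 51% of that stretch is not the path's end: its energy stands 75.5 kcal/mol above the minimum at the product end of the path. The calculation gives a reaction energy in electronic energy between the minima at the two ends of the path at B3LYP-D3(BJ)/def2-SVP in the gas phase that comes to -65.7 kcal/mol. Oxidised sulfur needs a larger basis than def2-SVP. With the geometries unchanged, a better level, ωB97M-V/def2-TZVP, gives this step a reaction energy of -56.5 kcal/mol.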